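`[cH:4]1[c:1](cccc1)[C:6](=[O:3])[N:5]([CH2:7]c1c(=O)[nH]c2ccc(C)cc2c1)[CH2:2]c1sccc1`

Start at the methyl group on the benzene half of the quinolinone, cross the fused rings to the ring carbon beside the ring carbonyl, and step along the methylene C7 to N5. N5 also carries the methylene C2, which leads to a thiophene ring, and the carbonyl carbon C6. C6 bears O3 and, through C1, a benzene ring. The moving part is C6-N5. The step is a turn about the carbon-nitrogen bond in a tertiary amide.

The forecaster read C6-N5 as an amide bond with partial double-bond character, fed by donation from the N5 lone pair into the carbonyl. Turning the bond broke that donation, and the forecaster pictured a saddle point with the lone pair roughly perpendicular to the carbonyl pi system and N5 visibly pyramidal. The aryl ring on C6 was taken to lower the barrier relative to a simple aliphatic amide, as it competed weakly for the carbonyl and could conjugate a little better once the amide had turned. The two arms on N5 seemed to crowd the planar start, and twisting relieved that strain. Both arms joined through methylene groups, and the forecaster judged the start and end nearly equal in energy, with a small contact between the ring systems perhaps adding slightly as it was lost. The gas phase, with nothing around the molecule to favour the more polar planar amide, trimmed the barrier further. The forecaster then committed to one figure for the barrier and to an axis stretched to a single bond between a carbonyl carbon and a pyramidal nitrogen.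

OrbMol v2 (a neural network potential) gave the energies and coordinates. The geometry comes first. C7 and C2 trade places: C7 is on the side of O3 at the outset, C2 at the finish. The dihedral angle O3-C6-N5-C7 goes from about 5° at the outset to 73° at the top and to about 160° at the finish. The torsion O3-C6-N5-C2 is about -160° at the outset, -71° at the top and about 0° at the finish. At the top both groups on N5 lean toward O3, one on each face of the carbonyl plane. C6-N5 reads 1.43 Å at the top, against 1.37 Å at the outset and 1.36 Å at the finish. The sum of the three bond angles at N5 goes from 358° at the outset to about 350° at the top and to 358° at the finish. The potential approximates ωB97M-V in def2-TZVPD. At the top C6-O3 reads 1.21 Å; it is 1.22 Å at the outset and 1.22 Å at the finish. C6-C1 moves from 1.50 Å at the outset to 1.49 Å at the top and to 1.50 Å at the finish. A turn about C6-C1 comes with the motion: the tilt about C6-C1, counted from flat, reads about 0° at the top, against about 50° at the outset and about 50° at the finish.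

The energies come next. Counting starts at the starting minimum, with gas-phase electronic energy. The computation shows a climb of 17.2 kcal/mol to the saddle point. The path was traced from one initial conformer. The end minus the start comes to 0.0 kcal/mol, and the two count as level. Just one of the two ways over the top was followed. The forecast of 14.5 kcal/mol for the barrier came out 2.7 kcal/mol too low. The forecast of 1.44 Å for the axis at the saddle point lay 0.01 Å too long.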